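On seeing `O=[C:6]1[CH:1]=[C:7](c2ccccc2)[C@H:5]1Cl>>O=[C:6]=[CH:1]/[C:7](c1ccccc1)=[CH:5]/Cl`, the forecaster thought of a ring that unfolds. The step drawn here, read from left to right, is an electrocyclic ring opening of a cyclobutenone to a vinylketene.

What can be read off the drawing? The reactant has a four-membered ring of C6, C1, C7 and C5. C6 carries the carbonyl oxygen, C7 the phenyl group, and C5 the chlorine. C6-C5 breaks, C6-C1 and C7-C5 each rise to a double bond, and C1-C7 drops to a single bond.

What would a reader of structures alone make of this? The forecaster reasoned that the lone pairs of the chlorine on C5 would make it turn outward from the ketene end. That turn should lower the barrier relative to a plain cyclobutene. The forecaster thought the carbonyl oxygen would ease the opening because the ketene would gain allene-type stabilization, a mistaken premise, since cumulated double bonds are not in themselves stabilizing. The phenyl group on C7 should add a further stabilization through extended conjugation. The forecaster concluded that the barrier would sit clearly below that of a plain cyclobutene. It also expected C6-C5 to be stretched at the transition state and still not broken through. The forecaster judged that the transition state would be central because the ring would give way progressively and the twist would be only partly developed.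

Three things now have to be known: how high the climb is, how far C6-C5 has stretched at the saddle point, and where that saddle point lies along the path.

An energy means nothing until its terms are fixed: unless something else is named, an energy here is an electronic energy at ωB97M-V/def2-TZVP on geometries from B3LYP-D3(BJ)/def2-SVP in the gas phase, and a barrier is counted from the minimum at the reactant end of the path. How high, then, is the climb? The calculation gives a 26.3 kcal/mol barrier in electronic energy above the minimum at the reactant end of the path at ωB97M-V/def2-TZVP//B3LYP-D3(BJ)/def2-SVP in the gas phase. The blind forecast of 24.0 kcal/mol for the barrier in electronic energy above the minimum at the reactant end of the path at ωB97M-V/def2-TZVP//B3LYP-D3(BJ)/def2-SVP in the gas phase was 2.3 kcal/mol too low.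

Does the path pause anywhere on the way up? The path has a single stage. And what separates its two ends? The step carries a 4.1 kcal/mol reaction energy in electronic energy between the minima at the two ends of the path at ωB97M-V/def2-TZVP//B3LYP-D3(BJ)/def2-SVP in the gas phase.

Now the bond that must go. How long is it at the start, and how long at the top? The optimised structures have C6-C5 at 1.57 Å at the reactant end of the path and then C6-C5 at 2.11 Å at the transition state. The forecast of 2.10 Å for C6-C5 was 0.01 Å too short, which counts as a hit.

Length alone leaves open how much bond remains. A further scale is needed: charges are IAO charges and bond orders are Wiberg bond orders in the IAO basis, at B3LYP-D3(BJ)/def2-SVP. Does charge shift at the two ends of that bond? The saturated end has a charge of -0.15 e on C5 at the reactant end of the path and a charge of -0.25 e on C5 at the transition state. The carbonyl end has a charge of 0.37 e on C6 at the reactant end of the path and a charge of 0.40 e on C6 at the transition state.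

And how much of each ring bond is there at the saddle point? The calculation shows C6-C5 with a bond order of 0.39. Beside it stand C6-C1 with a bond order of 1.36, C7-C5 with a bond order of 1.30 and C1-C7 with a bond order of 1.33. C6-C5 has covered 59% of the way to its product bond order. The blind forecast that the transition state would be central holds: the transition state is central.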